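The one bond to make in `C[Si](C)(C)C[C-:6]([N+:4]#[C:3]C)[C:1](C)=[O:2]>>C[Si](C)(C)C[c:6]1[n:4][c:3](C)[o:2][c:1]1C` is C3-O2, and no bond is drawn as breaking. Around it the others shift: C1-O2 drops to a single bond, C6-C1 gains double-bond character, and C3-N4 is drawn triple on the left and as a ring bond on the right. On the left, C6 carries the negative charge and N4 the positive one. C6 also holds the silylmethyl arm, while C1 and C3 hold a methyl group each. The product is a five-membered ring with no formal charges.

As drawn, from left to right, this step is a ring closure of a C-acyl nitrile ylide to an oxazole.

A chemist wants one number for how hard this step is, yet one saddle point offers several. How high is the barrier in plain electronic energy? Where does it land as each further term comes in? And how much does it depend on the functional and the basis set?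

Unless something else is named, an energy here is an electronic energy at ωB97M-V/def2-TZVP on geometries from B3LYP-D3(BJ)/def2-SVP in the gas phase, and a barrier is counted from the reactant at its lowest located minimum. On that footing the step has a 3.9 kcal/mol barrier in electronic energy above the reactant at its lowest located minimum at ωB97M-V/def2-TZVP//B3LYP-D3(BJ)/def2-SVP in the gas phase.

The other kinds of energy can now go on one at a time. Zero-point energy is the vibrational energy that a molecule keeps even at absolute zero. With that term in, the calculation arrives at a 3.6 kcal/mol barrier in electronic energy with zero-point energy above the reactant at its lowest located minimum at ωB97M-V/def2-TZVP//B3LYP-D3(BJ)/def2-SVP in the gas phase. Seen from the geometry's own level, going from electronic energy to electronic energy with zero-point energy at B3LYP-D3(BJ)/def2-SVP in the gas phase moves the barrier, counted from the reactant at its lowest located minimum, by 0.3 kcal/mol, which counts as about the same.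

Enthalpy is the next term, and the step then shows a 3.1 kcal/mol barrier in enthalpy above the reactant at its lowest located minimum at ωB97M-V/def2-TZVP//B3LYP-D3(BJ)/def2-SVP in the gas phase. Likewise, going from electronic energy to enthalpy at B3LYP-D3(BJ)/def2-SVP in the gas phase moves the barrier, counted from the reactant at its lowest located minimum, by 0.8 kcal/mol, which counts as about the same.

Free energy comes next, with a 4.5 kcal/mol barrier in free energy (harmonic, 1 atm) above the reactant at its lowest located minimum at ωB97M-V/def2-TZVP//B3LYP-D3(BJ)/def2-SVP in the gas phase. Again, going from electronic energy to free energy (harmonic, 1 atm) at B3LYP-D3(BJ)/def2-SVP in the gas phase moves the barrier, counted from the reactant at its lowest located minimum, by 0.6 kcal/mol, which counts as about the same. Handling the low modes by another recipe, the step has a 4.2 kcal/mol barrier in free energy (low modes after Grimme, 1 atm) above the reactant at its lowest located minimum at ωB97M-V/def2-TZVP//B3LYP-D3(BJ)/def2-SVP in the gas phase. Swapping the standard state, the harmonic treatment comes to a 4.5 kcal/mol barrier in free energy (harmonic, 1 M) above the reactant at its lowest located minimum at ωB97M-V/def2-TZVP//B3LYP-D3(BJ)/def2-SVP in the gas phase. The low-mode treatment then comes to a 4.2 kcal/mol barrier in free energy (low modes after Grimme, 1 M) above the reactant at its lowest located minimum at ωB97M-V/def2-TZVP//B3LYP-D3(BJ)/def2-SVP in the gas phase.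

Now hold the structures still and change only the method. In the calculation, keeping the structures of the saddle point and of the minima on both sides as B3LYP-D3(BJ)/def2-SVP gave them, the barrier in electronic energy above the reactant at its lowest located minimum in the gas phase is 5.2 kcal/mol at B3LYP-D3(BJ)/def2-SVP, 5.3 kcal/mol at B3LYP-D3(BJ)/def2-TZVP, 4.9 kcal/mol at PBE0-D3(BJ)/def2-SVP, 4.3 kcal/mol at ωB97X-D/def2-SVP and 3.9 kcal/mol at ωB97M-V/def2-TZVP.

Each of these can also be set against the level that made the geometries. Changing the basis set, set against B3LYP-D3(BJ)/def2-SVP, B3LYP-D3(BJ)/def2-TZVP//B3LYP-D3(BJ)/def2-SVP moves the barrier, counted from the reactant at its lowest located minimum, by 0.1 kcal/mol, which counts as about the same, both in electronic energy in the gas phase. Swapping the functional, set against B3LYP-D3(BJ)/def2-SVP, PBE0-D3(BJ)/def2-SVP//B3LYP-D3(BJ)/def2-SVP moves the barrier, counted from the reactant at its lowest located minimum, by 0.3 kcal/mol, which counts as about the same, both in electronic energy in the gas phase. In a third comparison, set against B3LYP-D3(BJ)/def2-SVP, ωB97X-D/def2-SVP//B3LYP-D3(BJ)/def2-SVP moves the barrier, counted from the reactant at its lowest located minimum, by 0.9 kcal/mol, which counts as about the same, both in electronic energy in the gas phase.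

The step leads to the oxazole `Cc1nc(C[Si](C)(C)C)c(C)o1`. The step has a reaction energy in electronic energy between the minima at the two ends of the path at B3LYP-D3(BJ)/def2-SVP in the gas phase that comes to -44.6 kcal/mol. It also shows a reaction energy in electronic energy between the minima at the two ends of the path at ωB97M-V/def2-TZVP//B3LYP-D3(BJ)/def2-SVP in the gas phase that comes to -52.7 kcal/mol.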